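The bonds to be made and broken in `C[CH2:6][OH:8].C[C:9](c1cccc(OC(F)(F)F)c1)=[O:4]>>C[CH:6]=[O:8].C[C@H:9](c1cccc(OC(F)(F)F)c1)[OH:4]` are these: H6-C9 and H8-O4 form, while H6-C6 and O8-H8 break. The step drawn here, read from left to right, is an uncatalysed transfer of two hydrogens from an alcohol to a carbonyl group.

Read from the structures, the alcohol `C[CH2:6][OH:8]` gives up H6 from C6 and H8 from O8, and the ketone `C[C:9](=[O:4])c1cccc(OC(F)(F)F)c1` takes up the former H6 on C9 and the former H8 on O4. C6-O8 rises to a double bond, which leaves the aldehyde `C[CH:6]=[O:8]`. C9-O4 drops to a single bond, which leaves the alcohol `C[C@@H:9]([OH:4])c1cccc(OC(F)(F)F)c1`. In that product C9 bears four different groups: a methyl group, the ring of six carbons, the former H6 and O4. The ring carries a trifluoromethoxy group in the meta position.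

The saddle point and the minima on both sides were optimised at B3LYP-D3(BJ)/def2-SVP in the gas phase, and M06-2X/def2-TZVP and ωB97X-D/6-311+G(d,p) are single points on those geometries. How high does the saddle point stand at each of these levels? What energy separates the two minima? And how far does each single-point barrier differ from the barrier at the level of the geometry?

Unless something else is named, an energy here is an electronic energy at B3LYP-D3(BJ)/def2-SVP in the gas phase and a barrier is counted from the complex of the two partners. The optimised structures carry a barrier of 31.3 kcal/mol above the complex of the two partners, in electronic energy at B3LYP-D3(BJ)/def2-SVP in the gas phase. The next single point gives a barrier of 35.9 kcal/mol above the complex of the two partners, in electronic energy at M06-2X/def2-TZVP//B3LYP-D3(BJ)/def2-SVP in the gas phase. The remaining single point yields a barrier of 36.3 kcal/mol above the complex of the two partners, in electronic energy at ωB97X-D/6-311+G(d,p)//B3LYP-D3(BJ)/def2-SVP in the gas phase.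

Now the two ends of the path. The optimised minima come with a 0.2 kcal/mol reaction energy between the minima at the two ends of the path, in electronic energy at B3LYP-D3(BJ)/def2-SVP in the gas phase. The next single point supplies a 0.5 kcal/mol reaction energy between the minima at the two ends of the path, in electronic energy at M06-2X/def2-TZVP//B3LYP-D3(BJ)/def2-SVP in the gas phase. The remaining single point returns a 0.0 kcal/mol reaction energy between the minima at the two ends of the path, in electronic energy at ωB97X-D/6-311+G(d,p)//B3LYP-D3(BJ)/def2-SVP in the gas phase.

What remains is the size of each shift in the barrier, taken in the same order of levels. For the first of the two single points, set against B3LYP-D3(BJ)/def2-SVP, M06-2X/def2-TZVP//B3LYP-D3(BJ)/def2-SVP raises the barrier, counted from the complex of the two partners, by 4.6 kcal/mol; both barriers are in electronic energy in the gas phase. For the second, set against B3LYP-D3(BJ)/def2-SVP, ωB97X-D/6-311+G(d,p)//B3LYP-D3(BJ)/def2-SVP raises the barrier, counted from the complex of the two partners, by 5.0 kcal/mol; both barriers are in electronic energy in the gas phase.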